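In `C[C:3](=O)[C:6](N)(O)[C:9](N)=[O:7]` the carbon C6 is quaternary. It carries an amino group, a hydroxyl group, the acetyl group through its carbonyl carbon C3, and the primary amide through C9. The amide oxygen O7 is doubly bonded to C9, which also bears the amide nitrogen. In `C[C:3](=O)[O:7]/[C:9](N)=[C:6](\N)O` the acetyl group sits on O7 as an ester, and an alkene links C9 to C6, each alkene carbon keeping its amino group and C6 its hydroxyl group.

Comparison of the two drawings gives the bond changes. C3-O7 forms. C3-C6 breaks. C9-C6 rises to a double bond. C9-O7 drops to a single bond. The four reacting atoms C3, C6, C9 and O7 make up a ring of four atoms at the transition state, so the acetyl carbon passes from carbon to oxygen across the amide unit.

A forecast made from the structures alone addressed four questions. The forecaster reasoned that O7 would act as the nucleophile toward the ketone carbon C3, with its lone pair supported by the amino group on C9. It reasoned that negative character developing on C6 would be taken up by the new double bond to C9. The forecaster concluded that O7 should bond to C3 before C3-C6 releases, and that the path would therefore run in two stages through one transition state. The forecaster argued that a tight four-membered arrangement and a neutral oxygen attacking an unactivated ketone carbon should make the step costly. The forecaster judged reactant and product to be close in stability, so that the transition state should be central.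

Two conventions are needed for what follows: barriers are counted from the minimum at the reactant end of the path; unless something else is named they are given in electronic energy, in the gas phase, at B3LYP-D3(BJ)/def2-SVP. In addition, by bond order is meant the Wiberg bond order in the IAO basis.

The path is followed here through the two bonds at C3. At the first point considered, the matter of interest is where C3 stands relative to O7 and to C6: 25% into the stretch of the path in which the bonds change, the electronic energy at B3LYP-D3(BJ)/def2-SVP in the gas phase stands at 38.5 kcal/mol above the minimum at the reactant end of the path; C3-O7 is 2.24 Å long (bond order 0.09), C3-C6 is 1.96 Å long (0.61).

The top of the profile comes next. The calculation gives a barrier of 57.6 kcal/mol in electronic energy above the minimum at the reactant end of the path at B3LYP-D3(BJ)/def2-SVP in the gas phase. On the same geometry, the second level gives a barrier of 60.8 kcal/mol in electronic energy above the minimum at the reactant end of the path at ωB97M-V/def2-TZVP//B3LYP-D3(BJ)/def2-SVP in the gas phase. On the height: the blind forecast of 45.0 kcal/mol for the barrier in electronic energy above the minimum at the reactant end of the path at B3LYP-D3(BJ)/def2-SVP in the gas phase came out 12.6 kcal/mol too low. As to the location of the saddle point, the transition state comes at 50% of the stretch of the path in which the bonds change. On its character: the blind forecast that the transition state would be central holds: judged by how far the bond changes have come, the transition state is central.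

Beyond the saddle point the same two distances and bond orders are again the quantities to inspect: 75% into the stretch of the path in which the bonds change, the electronic energy at B3LYP-D3(BJ)/def2-SVP in the gas phase stands at 41.5 kcal/mol above the minimum at the reactant end of the path; C3-O7 is 1.44 Å long (bond order 0.87), C3-C6 is 2.56 Å long (0.04).

What remains is the sequence of the two events at C3 and the form of the path. The calculation indicates that C3-C6 is half changed at 39% of the stretch of the path in which the bonds change, and that C3-O7 is half changed at 55% of that stretch. On the sequence: the blind forecast that C3-O7 would change before C3-C6 along the path has the numbers leaning against it: they put C3-C6 ahead, though not by enough on every measure for a firm call. On the form of the path: the forecast that the path would run in two stages does not hold: the path has a single stage.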